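Which bonds have to be made and broken in `CC[C:2](=[O:6])[CH-:3][N+:8]#[C:9]c1ccccc1OC>>CC[c:2]1[o:6][c:9](-c2ccccc2OC)[n:8][cH:3]1`? C9-O6 forms and closes the ring, and no bond is drawn as breaking. C2-O6 drops to a single bond. C3-C2 rises to a double bond. C9-N8 is triple as drawn on the left and double as drawn on the right. On the left, C3 carries the formal negative charge and N8 the formal positive charge; the ethyl group stands on C2 and the methoxy-bearing aryl ring on C9. On the right both formal charges are gone, and the product holds a new five-membered ring.

The step drawn here, read from left to right, is a ring closure of a C-acyl nitrile ylide to an oxazole.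

Reminder to myself: one saddle point can be quoted as several barriers, all correct. How high is this one? Which way does the figure go when the kind of energy changes? What happens on the same geometries at other levels, and what happens with a continuum solvent model?

Convention for these notes: the setting, unless another is named: electronic energy, ωB97M-V/def2-TZVP//B3LYP-D3(BJ)/def2-SVP, the gas phase, with a barrier measured from the reactant at its lowest located minimum. The calculation finds a barrier that comes to 0.6 kcal/mol above the reactant at its lowest located minimum, in electronic energy at ωB97M-V/def2-TZVP//B3LYP-D3(BJ)/def2-SVP in the gas phase.

Now up the ladder of energy kinds, beginning with zero-point energy. This step has a barrier that comes to 0.7 kcal/mol above the reactant at its lowest located minimum, in electronic energy with zero-point energy at ωB97M-V/def2-TZVP//B3LYP-D3(BJ)/def2-SVP in the gas phase.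

The enthalpy of activation is the difference in enthalpy between the saddle point and the reactant. Here the step has a barrier that comes to 0.0 kcal/mol above the reactant at its lowest located minimum, in enthalpy at ωB97M-V/def2-TZVP//B3LYP-D3(BJ)/def2-SVP in the gas phase.

Free energy comes next, and the harmonic treatment shows a barrier that comes to 2.3 kcal/mol above the reactant at its lowest located minimum, in free energy (harmonic, 1 atm) at ωB97M-V/def2-TZVP//B3LYP-D3(BJ)/def2-SVP in the gas phase. The low-mode treatment shows a barrier that comes to 1.6 kcal/mol above the reactant at its lowest located minimum, in free energy (low modes after Grimme, 1 atm) at ωB97M-V/def2-TZVP//B3LYP-D3(BJ)/def2-SVP in the gas phase.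

Then the standard state gets switched, and the low-mode treatment now shows a barrier that comes to 1.6 kcal/mol above the reactant at its lowest located minimum, in free energy (low modes after Grimme, 1 M) at ωB97M-V/def2-TZVP//B3LYP-D3(BJ)/def2-SVP in the gas phase.

Now keep the geometries and swap the level: the barrier in electronic energy above the reactant at its lowest located minimum in the gas phase, always with the saddle point and the minima on both sides as optimised at B3LYP-D3(BJ)/def2-SVP, comes to 1.2 kcal/mol at B3LYP-D3(BJ)/def2-SVP, 1.3 kcal/mol at B3LYP/6-31G(d), 1.4 kcal/mol at PBE0-D3(BJ)/def2-SVP, 1.4 kcal/mol at PBE0-D3(BJ)/def2-TZVP and 0.6 kcal/mol at ωB97M-V/def2-TZVP.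

Last, at B3LYP-D3(BJ)/def2-SVP, in electronic energy, a conductor-like polarizable continuum model of acetonitrile in place of the gas phase raises the barrier, counted from the reactant at its lowest located minimum, by 1.6 kcal/mol. Then at B3LYP-D3(BJ)/def2-SVP, in electronic energy, the SMD (solvation model based on density) continuum model of acetonitrile in place of the gas phase raises the barrier, counted from the reactant at its lowest located minimum, by 1.4 kcal/mol. And then at B3LYP-D3(BJ)/def2-SVP, in electronic energy, a conductor-like polarizable continuum model of toluene in place of the gas phase moves the barrier, counted from the reactant at its lowest located minimum, by 0.8 kcal/mol: the two values count as about the same.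

Where does the step lead? The step ends in a -35.8 kcal/mol reaction energy between the minima at the two ends of the path, in electronic energy at B3LYP-D3(BJ)/def2-SVP in the gas phase. The path ends in a -44.1 kcal/mol reaction energy between the minima at the two ends of the path, in electronic energy at ωB97M-V/def2-TZVP//B3LYP-D3(BJ)/def2-SVP in the gas phase.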